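`C=[C:1]([OH:4])/[C:9](C)=[C:5](/N)O`

Student: What happens in this step, and how far does its barrier depend on the level at which it is evaluated?

Tutor: Let us begin with the bonds. C5-O4 forms and C1-O4 breaks, so the hydroxyl group O4 leaves C1 and ends up on C5. Between these two carbons stands C9, the carbon that bears the methyl group. In the reactant `C=[C:1]([OH:4])/[C:9](C)=[C:5](/N)O` the C5-C9 bond is drawn double and drops to a single bond, while C1-C9 is drawn single and rises to a double bond. The product `C=[C:1]=[C:9](C)[C:5](N)(O)[OH:4]` therefore has two double bonds meeting at C1, and C5 carries the amino group and two hydroxyl groups.

Now trace the atoms that take part: O4, C1, C9 and C5. At the saddle point the reacting atoms form a ring of four atoms.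

The saddle point and the minima on both sides of it were optimised at B3LYP-D3(BJ)/def2-SVP in the gas phase; every other level is a single point on those geometries. A word on conventions: unless something else is named, an energy here is an electronic energy at B3LYP-D3(BJ)/def2-SVP in the gas phase, and a barrier is counted from the minimum at the reactant end of the path.

Two questions are open. What does the dispersion term do to the climb? And what does the change to the other level do to it?

The shifts come ahead of the barriers themselves. As for the dispersion term, at B3LYP-D3(BJ)/def2-SVP, in electronic energy, the D3(BJ) dispersion term moves the barrier, counted from the minimum at the reactant end of the path, by 0.5 kcal/mol, which counts as about the same. As for the other level, in electronic energy in the gas phase, the change from B3LYP-D3(BJ)/def2-SVP to M06-2X/def2-TZVP//B3LYP-D3(BJ)/def2-SVP raises the barrier, counted from the minimum at the reactant end of the path, by 2.5 kcal/mol.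

How high is the climb itself? In the calculation, on the geometries optimised at B3LYP-D3(BJ)/def2-SVP, the saddle point's and those of the minima on both sides, the barrier in electronic energy above the minimum at the reactant end of the path in the gas phase comes to 70.2 kcal/mol at B3LYP-D3(BJ)/def2-SVP, 69.7 kcal/mol at B3LYP/def2-SVP and 72.7 kcal/mol at M06-2X/def2-TZVP.

What about the energy between the two ends of the path? For the geometry's own level the calculation finds a 24.4 kcal/mol reaction energy in electronic energy between the minima at the two ends of the path at B3LYP-D3(BJ)/def2-SVP in the gas phase. With the dispersion term left out comes a 23.7 kcal/mol reaction energy in electronic energy between the minima at the two ends of the path at B3LYP/def2-SVP//B3LYP-D3(BJ)/def2-SVP in the gas phase. The remaining level yields a 19.5 kcal/mol reaction energy in electronic energy between the minima at the two ends of the path at M06-2X/def2-TZVP//B3LYP-D3(BJ)/def2-SVP in the gas phase.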